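Which bonds have to be made and broken in `C[CH:7]=[N+:2]=[N-:6].CC[C:1](C)=[CH2:4]>>CC[C@@:1]1(C)[N:6]=[N:2][C@@H:7](C)[CH2:4]1`? Start with the new ones: C7-C4 and N6-C1. The step drawn here, read from left to right, is a 1,3-dipolar cycloaddition of a diazo compound to an alkene.

Take the partners one at a time. The diazo compound is `C[CH:7]=[N+:2]=[N-:6]`. Its chain runs from C7 through N2 to N6. C7 carries one methyl group and one hydrogen, N2 carries the formal positive charge, and N6, the terminal nitrogen, carries the formal negative charge. The alkene is `CC[C:1](C)=[CH2:4]`. Its double bond joins C4, a methylene end with two hydrogens, to C1, which carries a methyl group and an ethyl group and has no hydrogen of its own.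

What does each end of the diazo chain bond to? C7 bonds to the methylene end, so C7-C4 forms. N6 bonds to the substituted carbon, so N6-C1 forms. Does any bond break outright? No: every atom keeps the neighbours it had in its own molecule, and you lose no group and no hydrogen. What changes among the old bonds? C7-N2 drops to a single bond, and C4-C1 drops to a single bond. And the link between the two nitrogens? You see N2-N6 drawn double in the diazo compound and drawn double in the product, with the formal charges on N2 and N6 gone. The methyl group on C7 and the two groups on C1 stay as they are.

What is new in the product `CC[C@@:1]1(C)[N:6]=[N:2][C@@H:7](C)[CH2:4]1`? A five-membered ring runs through C1, N6, N2, C7 and C4. C1 now bears N6 and C4 beside its methyl and ethyl groups, C7 bears N2 and C4 beside its methyl group and hydrogen, and both carbons are drawn as stereocentres.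

B3LYP-D3(BJ)/def2-SVP, gas phase, for energies, geometries and harmonic frequencies alike; in this class two molecules meet at the saddle point, and both barriers count from the separated molecules. Vibrations keep half a quantum each even at absolute zero: the zero-point energy; its change on the way to the saddle point goes into the barrier. This reaction's barrier: 12.0 kcal/mol in electronic energy, 13.4 kcal/mol with zero-point energy; the correction is +1.4 kcal/mol. Over 641 counted reactions of the class: a median of +1.6 kcal/mol, +1.2 kcal/mol to +2.0 kcal/mol for four in five. What to try on a further reaction of the class: add 1.6 kcal/mol, allow a margin of 0.4 kcal/mol; at least four cases in five stayed inside that. Here: 13.6 kcal/mol by the sum, 13.4 kcal/mol by the calculation: 0.2 kcal/mol apart, inside the margin.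

How often such an estimate holds was counted on some computed cases of the class; for further cases it may hold less often.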